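Bonds to make and break, labels as drawn: `CO[c:9]1o[cH:1][cH:8][cH:7]1.C1CC1[CH:6]=[O:2]>>CO[C@@:9]12O[C@@H:1]([CH:8]=[CH:7]1)[O:2][C@H:6]2C1CC1`. As drawn, from left to right, this step is a hetero-Diels-Alder reaction of a diene with a heterodienophile.

The diene is `CO[c:9]1[cH:7][cH:8][cH:1]o1`, a furan: a five-membered ring of four carbons and one oxygen, with the ring oxygen joined to C9 and C1. Drawn with localised double bonds, the ring has one double bond between C9 and C7 and another between C8 and C1, with C7-C8 as the single bond between them. C9 and C1 are the ends of the diene. C9 carries a methoxy group and no hydrogen, while C1, C7 and C8 carry one hydrogen each. The heterodienophile is `[O:2]=[CH:6]C1CC1`, an aldehyde. Its carbonyl carbon C6 is doubly bonded to O2 and also carries one hydrogen and a cyclopropyl group.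

Two bonds form, C9-C6 and C1-O2: carbon to carbon at the methoxy end of the diene, carbon to oxygen at the other end. Nothing breaks outright. C9-C7 drops to a single bond, C8-C1 drops to a single bond, C6-O2 drops to a single bond, and C7-C8 rises to a double bond.

The product is `CO[C@@:9]12[CH:7]=[CH:8][C@@H:1]([O:2][C@H:6]1C1CC1)O2`. Its new six-membered ring runs through C9, C6, O2, C1, C8 and C7, and the furan oxygen now bridges C9 and C1 across that ring. C9 now bears the methoxy group, the bridging oxygen, C7 and C6. C1 bears its hydrogen, the bridging oxygen, O2 and C8. C6 bears its hydrogen, the cyclopropyl group, O2 and C9.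

The geometries come from B3LYP-D3(BJ)/def2-SVP; the barriers, electronic energies in the gas phase, count from the separated molecules. From B3LYP/def2-SVP to B3LYP-D3(BJ)/def2-SVP this step's barrier goes from 34.4 kcal/mol to 26.8 kcal/mol: by -7.6 kcal/mol. That move has a median of -7.2 kcal/mol in its class (638 steps computed alike) and runs from -8.9 kcal/mol to -6.0 kcal/mol in eight of ten: this step lies inside that span. The barrier at B3LYP/def2-SVP with the class's median added came within 1.7 kcal/mol of the barrier at B3LYP-D3(BJ)/def2-SVP in eight of ten or more of these steps: allow for as much on a next step of the class. On this step itself 34.4 kcal/mol with the median added gives 27.2 kcal/mol, 0.4 kcal/mol from the 26.8 kcal/mol at B3LYP-D3(BJ)/def2-SVP: within that allowance.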